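`C[BH-:1](C)[N+:7](c1ccoc1)=[CH2:9]`

Start with what sits around the reacting atoms. Boron B1 carries two methyl groups and the hydrogen H1, and it is bonded to nitrogen N7. N7 carries a ring through one of the ring carbons and is double-bonded to the methylene carbon C9. That ring is a furan: five atoms, one of them oxygen. As drawn, boron has a formal negative charge and nitrogen a formal positive one.

The reaction as drawn is `C[BH-:1](C)[N+:7](c1ccoc1)=[CH2:9]>>C[B:1](C)[N:7](c1ccoc1)[CH3:9]`.

As drawn, from left to right, this step is a hydride shift from boron to carbon in the Lewis adduct of a borane and an imine. The step starts from the Lewis adduct of the borane and the imine, and the B-N bond stays; the saddle point and the path are computed here for that adduct alone, in the gas phase.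

Reading the two sides against each other, B1-H1 breaks and H1-C9 forms. C9-N7 drops to a single bond, and C9 ends up as a methyl group on N7. Both formal charges are gone from the right-hand side.

So how high is the pass between these two structures? Anyone who has read a few computational papers knows that one saddle point can carry several correct numbers. Which kind of energy is being quoted? And what happens to the number when the method changes while the structures stay put?

For a start, what follows is electronic energy at ωB97M-V/def2-TZVP on geometries from B3LYP-D3(BJ)/def2-SVP in the gas phase, with each barrier counted from the reactant at its lowest located minimum, wherever nothing else is named. On that footing the calculation finds a barrier of 24.8 kcal/mol above the reactant at its lowest located minimum, in electronic energy at ωB97M-V/def2-TZVP//B3LYP-D3(BJ)/def2-SVP in the gas phase.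

Now go through the kinds of energy, one at a time. Zero-point energy is the next correction, and with it the step has a barrier of 23.1 kcal/mol above the reactant at its lowest located minimum, in electronic energy with zero-point energy at ωB97M-V/def2-TZVP//B3LYP-D3(BJ)/def2-SVP in the gas phase.

The enthalpy of activation is the heat that a mole of reactant takes up at constant pressure in reaching the saddle point. For this step the enthalpy term comes out as a barrier of 23.1 kcal/mol above the reactant at its lowest located minimum, in enthalpy at ωB97M-V/def2-TZVP//B3LYP-D3(BJ)/def2-SVP in the gas phase.

Free energy is the kind most of us reach for when planning a reaction. Here the calculation has a barrier of 23.2 kcal/mol above the reactant at its lowest located minimum, in free energy (harmonic, 1 atm) at ωB97M-V/def2-TZVP//B3LYP-D3(BJ)/def2-SVP in the gas phase. A different handling of the low modes brings a barrier of 23.1 kcal/mol above the reactant at its lowest located minimum, in free energy (low modes after Grimme, 1 atm) at ωB97M-V/def2-TZVP//B3LYP-D3(BJ)/def2-SVP in the gas phase. Changing the standard state gives a barrier of 23.2 kcal/mol above the reactant at its lowest located minimum, in free energy (harmonic, 1 M) at ωB97M-V/def2-TZVP//B3LYP-D3(BJ)/def2-SVP in the gas phase. With that standard state and the low modes handled the other way, the value is a barrier of 23.1 kcal/mol above the reactant at its lowest located minimum, in free energy (low modes after Grimme, 1 M) at ωB97M-V/def2-TZVP//B3LYP-D3(BJ)/def2-SVP in the gas phase.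

Next, keep the geometries and change the method. The barrier in electronic energy above the reactant at its lowest located minimum in the gas phase, always with the saddle point and the minima on both sides as optimised at B3LYP-D3(BJ)/def2-SVP, comes to 25.6 kcal/mol at B3LYP-D3(BJ)/def2-SVP, 25.9 kcal/mol at B3LYP/6-31G(d), 25.7 kcal/mol at B3LYP-D3(BJ)/def2-TZVP, 26.0 kcal/mol at M06-2X/6-31G(d) and 24.8 kcal/mol at ωB97M-V/def2-TZVP.

Set beside the geometry's own level, from B3LYP-D3(BJ)/def2-SVP to B3LYP/6-31G(d)//B3LYP-D3(BJ)/def2-SVP the barrier, counted from the reactant at its lowest located minimum, moves by 0.3 kcal/mol: the two values count as about the same; both barriers are in electronic energy in the gas phase. In the second comparison, from B3LYP-D3(BJ)/def2-SVP to B3LYP-D3(BJ)/def2-TZVP//B3LYP-D3(BJ)/def2-SVP the barrier, counted from the reactant at its lowest located minimum, moves by 0.1 kcal/mol: the two values count as about the same; both barriers are in electronic energy in the gas phase. In the third, from B3LYP-D3(BJ)/def2-SVP to M06-2X/6-31G(d)//B3LYP-D3(BJ)/def2-SVP the barrier, counted from the reactant at its lowest located minimum, moves by 0.4 kcal/mol: the two values count as about the same; both barriers are in electronic energy in the gas phase.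

Where does the step lead? The path has a -38.2 kcal/mol reaction energy between the minima at the two ends of the path, in electronic energy at B3LYP-D3(BJ)/def2-SVP in the gas phase. It also has a -39.5 kcal/mol reaction energy between the minima at the two ends of the path, in electronic energy at ωB97M-V/def2-TZVP//B3LYP-D3(BJ)/def2-SVP in the gas phase.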